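`COC/[CH:5]=[CH:3]/[CH:8]=[CH2:6].FC(F)C[CH:2]=[O:4]`

The diene carries a methoxymethyl group on its terminal carbon C5, and its other terminus, C6, is a plain methylene end. The carbonyl carbon C2 of the aldehyde bears a difluoroethyl group, with both fluorines on the carbon next but one to C2, and O4 is the carbonyl oxygen. The step as drawn is `COC/[CH:5]=[CH:3]/[CH:8]=[CH2:6].FC(F)C[CH:2]=[O:4]>>COC[C@H:5]1[CH:3]=[CH:8][CH2:6][C@@H:2](CC(F)F)[O:4]1`. The step drawn here, read from left to right, is a hetero-Diels-Alder reaction of a diene with a heterodienophile. C6-C2 and C5-O4 are the two new bonds, C2-O4 drops to a single bond, C6-C8 and C3-C5 drop to single bonds, and C8-C3 gains double-bond character. The atoms C5, C3, C8, C6, C2 and O4 make up the six-membered ring of the product.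

From the structures, an aldehyde should be a poor partner for a simple diene in the absence of a catalyst. The forecaster reasoned that the fluorines would lower the lowest unoccupied orbital of the carbonyl somewhat, but that the intervening methylene would weaken the effect. It judged the diene essentially unactivated, because the methoxymethyl group would donate only weakly through its own methylene. The forecaster concluded that the missing catalyst would weigh on the barrier. For the overall energy, the forecaster reasoned that turning two pi bonds into two sigma bonds should release energy, with one new bond a strong carbon-oxygen bond. It expected a smaller release than in an all-carbon cycloaddition, because the carbonyl pi bond would be strong.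

Energies are given in electronic energy at ωB97M-V/def2-TZVP//B3LYP-D3(BJ)/def2-SVP in the gas phase and a barrier is counted from the separated molecules, unless something else is named. The calculation gives a barrier of 21.3 kcal/mol at ωB97M-V/def2-TZVP//B3LYP-D3(BJ)/def2-SVP in the gas phase, in electronic energy, above the separated molecules. The blind forecast of 28.0 kcal/mol for the barrier in electronic energy above the separated molecules at ωB97M-V/def2-TZVP//B3LYP-D3(BJ)/def2-SVP in the gas phase turned out 6.7 kcal/mol too high. The complex of the two partners offers a second starting point, and the same saddle point then stands at a barrier of 23.3 kcal/mol at ωB97M-V/def2-TZVP//B3LYP-D3(BJ)/def2-SVP in the gas phase, in electronic energy, above the complex of the two partners. The two zeros can also be compared at the level used for the geometry. Counted from the complex of the two partners the barrier in electronic energy at B3LYP-D3(BJ)/def2-SVP in the gas phase is 4.8 kcal/mol higher than counted from the separated molecules. The depth of the complex is no sharp number here: in a double-zeta basis close partners borrow each other's basis functions, and that lowers both the complex and the transition state by a few kcal/mol against the separated molecules. The structures can now stay fixed while the method for the energy changes. Keeping the structures of the saddle point and of the minima on both sides as B3LYP-D3(BJ)/def2-SVP gave them, the barrier in electronic energy above the separated molecules in the gas phase is 14.3 kcal/mol at B3LYP-D3(BJ)/def2-SVP, 24.0 kcal/mol at B3LYP/6-31G(d), 13.6 kcal/mol at B3LYP-D3(BJ)/6-31G(d) and 21.3 kcal/mol at ωB97M-V/def2-TZVP. Against the level of the geometry, in electronic energy in the gas phase, the change from B3LYP-D3(BJ)/def2-SVP to B3LYP/6-31G(d)//B3LYP-D3(BJ)/def2-SVP raises the barrier, counted from the separated molecules, by 9.7 kcal/mol. With the dispersion term kept, in electronic energy in the gas phase, the change from B3LYP-D3(BJ)/def2-SVP to B3LYP-D3(BJ)/6-31G(d)//B3LYP-D3(BJ)/def2-SVP moves the barrier, counted from the separated molecules, by 0.7 kcal/mol: the two values count as about the same.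

Continuum solvent enters last. At B3LYP-D3(BJ)/def2-SVP, in electronic energy, a conductor-like polarizable continuum model of toluene in place of the gas phase raises the barrier, counted from the separated molecules, by 1.7 kcal/mol. At B3LYP-D3(BJ)/def2-SVP, in electronic energy, the SMD (solvation model based on density) continuum model of toluene in place of the gas phase raises the barrier, counted from the separated molecules, by 2.0 kcal/mol. For the second medium, at B3LYP-D3(BJ)/def2-SVP, in electronic energy, a conductor-like polarizable continuum model of acetonitrile in place of the gas phase raises the barrier, counted from the separated molecules, by 3.2 kcal/mol. At B3LYP-D3(BJ)/def2-SVP, in electronic energy, the SMD (solvation model based on density) continuum model of acetonitrile in place of the gas phase raises the barrier, counted from the separated molecules, by 3.4 kcal/mol.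

The step leads to the ring. It has a -30.7 kcal/mol reaction energy at ωB97M-V/def2-TZVP//B3LYP-D3(BJ)/def2-SVP in the gas phase, in electronic energy, between the separate, relaxed molecules of the two sides. The path has a -24.6 kcal/mol reaction energy at ωB97M-V/def2-TZVP//B3LYP-D3(BJ)/def2-SVP in the gas phase, in electronic energy, between the minima at the two ends of the path. The same path shows a -23.3 kcal/mol reaction energy at B3LYP-D3(BJ)/def2-SVP in the gas phase, in electronic energy, between the minima at the two ends of the path. The blind forecast of -22.0 kcal/mol for the reaction energy in electronic energy between the separate, relaxed molecules of the two sides at ωB97M-V/def2-TZVP//B3LYP-D3(BJ)/def2-SVP in the gas phase turned out 8.7 kcal/mol too high.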